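Note to self, on one step. What the forecaster saw first was the drawing: `CN(C)C(=O)[C:6]([S:3][CH2:1][CH:9]=[CH2:7])=[CH2:8]>>CN(C)C(=O)[C:6](=[S:3])[CH2:8][CH2:7][CH:9]=[CH2:1]`. The forecaster pictured one concerted shift through a six-membered cyclic transition state, with no intermediate.

Checking that against the structures: C6 carries the dimethylamide group, is double-bonded to C8 and singly bonded to S3. S3 carries the allyl unit through C1, C1 is joined to C9, and C9 is double-bonded to C7. In the step, C8-C7 forms and S3-C1 breaks. C6-S3 rises to a double bond, and so does C1-C9, while C8-C6 and C9-C7 each drop to a single bond. The chain of reacting atoms runs C8, C6, S3, C1, C9, C7, and joining its two ends makes the ring of six.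

The step drawn here, read from left to right, is a Claisen-type [3,3]-sigmatropic rearrangement of an allyl vinyl or allyl aryl ether, sulfide or amine.

On the height of the barrier, the forecaster reasoned that sulfur forms a long, weak bond to C1. It reasoned that breaking this bond should be easier than in an oxygen analogue. The dimethylamide group should lower both ends of the step roughly evenly. That group should also polarise the vinyl sulfide slightly, and this should ease the barrier a little. A boat should cost more than a chair would, through eclipsing and poorer overlap across the ring. The forecaster inferred a barrier figure from these points.

For the lengths and the position, the forecaster assumed that the thiocarbonyl product is only modestly more stable than the vinyl sulfide. It reasoned that the transition state should then lie roughly midway. S3-C1 should be stretched past its normal length, and C8-C7 should be a partial bond with slightly tighter contact in a boat than in a chair. The forecaster judged the position central.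

Now the calculation. The path has a single stage, with a single imaginary frequency of 368i cm-1 at the saddle point. The six reacting atoms lie there roughly as in the boat form of cyclohexane.

Energy next. For everything in this note, what follows is electronic energy with zero-point energy at ωB97M-V/def2-TZVP on geometries from B3LYP-D3(BJ)/def2-SVP in the gas phase wherever nothing else is named, with each barrier counted from the minimum at the reactant end of the path. The climb comes out as a barrier of 29.4 kcal/mol in electronic energy with zero-point energy above the minimum at the reactant end of the path at ωB97M-V/def2-TZVP//B3LYP-D3(BJ)/def2-SVP in the gas phase. The blind forecast of 30.0 kcal/mol for the barrier in electronic energy with zero-point energy above the minimum at the reactant end of the path at ωB97M-V/def2-TZVP//B3LYP-D3(BJ)/def2-SVP in the gas phase came out 0.6 kcal/mol too high, which counts as a hit.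

Then the geometry, beginning with the breaking bond. The sulfide has S3-C1 at 1.85 Å at the reactant end of the path, and the saddle point has S3-C1 at 2.41 Å at the transition state. The forecast of 2.40 Å for S3-C1 came out 0.01 Å too short, which counts as a hit.

The new bond is the other half of the question. Its story ends with C8-C7 at 1.55 Å at the product end of the path, and the saddle point has C8-C7 at 2.20 Å at the transition state. The forecast of 2.22 Å for C8-C7 came out 0.02 Å too long, which counts as a hit. As for the motion across the saddle point, of the stretching of the two forming and breaking bonds in the imaginary mode, C8-C7 makes up 73%.

A word on terms for the electronic side: the charges are IAO charges and the bond orders are of Wiberg's kind, in the IAO basis, at B3LYP-D3(BJ)/def2-SVP. Sulfur and the carbon parting from it come in with S3 with a charge of 0.13 e at the reactant end of the path and C1 with a charge of -0.32 e. The saddle point gives those two atoms S3 with a charge of -0.06 e at the transition state and C1 with a charge of -0.25 e.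

Around the ring, the saddle point holds a C6-S3 bond order of 1.36 and a C1-C9 bond order of 1.46. Beside them stand a C8-C6 bond order of 1.49 and a C9-C7 bond order of 1.46. The two bonds named in the drawing carry a C8-C7 bond order of 0.38 and an S3-C1 bond order of 0.42.

How far has each come? C8-C7 has made 39% of its change in bond order, and S3-C1 has made 57% of its change in bond order. The two forming and breaking bonds have made 48% of their change in bond order on average. The blind forecast that the transition state would be central holds: this is a central transition state.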